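`CO[CH:1]=[C:9]=O.C1[CH:4]=[CH:5]1`

Student: If I only have the two drawn structures, how high a barrier and what kind of saddle point does this ring closure have?

Tutor: Let me begin with what a forecaster thought on first seeing the structures, with no number at hand. The forecaster pictured a cycloaddition in which one new bond would run ahead of the other. It reasoned that the central carbon of the cumulene, C9, should be the electrophilic site because the oxygen next to it would pull density away. The bond from C9 was therefore expected to be the short contact at the saddle point, while the bond from C1 was expected to stay long and to close only on the way into the ring. The forecaster argued that the methoxy group on C1 would feed electrons into the cumulene, and that this alone should push the barrier up. It thought that the same group could steady positive character growing at C1, which would help an uneven closure, but here it was probably mistaken, since in the usual picture attack at C9 makes C1 enolate-like and leaves the positive character on the alkene. On the other side, the forecaster judged the three-membered alkene to be unusually reactive, since its carbons should rehybridise easily toward the tetrahedral product. In the forecaster's view that reactivity would outweigh the effect of the methoxy group, so the barrier was expected to come down and the saddle point was expected to lie early.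

Now to the molecules themselves, so that the names are clear: partner A is `CO[CH:1]=[C:9]=O`, which bears C1 and C9, and partner B is `[CH:5]1=[CH:4]C1`, which bears C4 and C5. The drawn structures tell us what must happen. C1-C5 forms and C9-C4 forms, so a four-membered ring closes. That ring carries the carbonyl group and the methoxy group, and it shares an edge with the three-membered ring that was already there. The product is `CO[C@H]1C(=O)[C@@H]2C[C@@H]21`.

Start with geometry, taking the bond at the central carbon. The optimised saddle point has C9-C4 measuring 2.06 Å at the transition state, against C9-C4 measuring 1.50 Å at the product end of the path. On that distance, the blind forecast of 1.95 Å for C9-C4 at the transition state came out 0.11 Å too short, which counts as a hit. The other contact is the one at the methoxy-bearing carbon. Here the calculation finds C1-C5 measuring 2.73 Å, and the path ends with C1-C5 measuring 1.53 Å at the product end of the path. The blind forecast of 2.55 Å for C1-C5 at the transition state came out 0.18 Å too short. The motion across the saddle point belongs to a single imaginary frequency of 318i cm-1, and of the stretching of the two forming bonds in the imaginary mode, C9-C4 makes up 96%.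

Lengths are one way of asking how much bonding exists; bond orders are another. A word on definitions: the bond orders are of Wiberg's kind, in the IAO basis and the charges are IAO charges, at B3LYP-D3(BJ)/def2-SVP. In these terms C9-C4 stands at 31% of its change in bond order at the transition state, and C1-C5 stands at 12% of its change in bond order. The two carbon-carbon bonds drawn double in the starting molecules can be followed too: the saddle point shows a bond order of 1.49 for C1-C9 and a bond order of 1.54 for C4-C5. Charge moves between the molecules as well, for partner A has taken up 0.11 e of charge at the transition state. For the pair of new bonds, the two forming bonds have made 21% of their change in bond order on average at the transition state. As to where the saddle point lies on the way, the blind forecast that the transition state would be early holds: the saddle point is early. The course of the path is also on hand: the path runs in two stages through a single transition state, with no minimum between them.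

That leaves your question about height, and first we need a convention: unless something else is named, an energy here is an electronic energy with zero-point energy at ωB97M-V/def2-TZVP on geometries from B3LYP-D3(BJ)/def2-SVP in the gas phase, and a barrier is counted from the separated molecules. It helps to see what the climb is made of at the level of the geometries. There, the 12.8 kcal/mol of electronic energy to distort partner A, the 3.6 kcal/mol of electronic energy to distort partner B and the electronic interaction energy of -12.0 kcal/mol between them add up to the barrier of 4.4 kcal/mol in electronic energy above the separated molecules at B3LYP-D3(BJ)/def2-SVP in the gas phase. The end of the path is given as a reaction energy of -59.0 kcal/mol in electronic energy with zero-point energy between the separate, relaxed molecules of the two sides at ωB97M-V/def2-TZVP//B3LYP-D3(BJ)/def2-SVP in the gas phase. The height you asked for comes out as a barrier of 11.2 kcal/mol in electronic energy with zero-point energy above the separated molecules at ωB97M-V/def2-TZVP//B3LYP-D3(BJ)/def2-SVP in the gas phase. Against that number, the blind forecast of 14.0 kcal/mol for the barrier in electronic energy with zero-point energy above the separated molecules at ωB97M-V/def2-TZVP//B3LYP-D3(BJ)/def2-SVP in the gas phase came out 2.8 kcal/mol too high.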